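`[CoH:5]<-1(<-[P:3](C)(C)c2ccccc2)(<-[C-]#[O+])(<-[CH2:4]=[CH:1]1[C@@]12CO[C@@]([C@@H](CC1)O2)(C)CCC[C@H](C(CC=C(C)C)=O)C)<-[C-]#[O+]`

The organic partner here is a vinyl group on a bridged bicyclic diether, held side-on on Co5 through C1 and C4, and your question was simple: how much energy does this alkene need to react with the hydrogen H5 on the same cobalt? C1 is bonded to a ring carbon that also carries oxygen, and the ring system bears a methyl group and a long chain that ends in a branched ketone with a prenyl group. The step, from the alkene hydride to the alkyl, reads: `[CoH:5]<-1(<-[P:3](C)(C)c2ccccc2)(<-[C-]#[O+])(<-[CH2:4]=[CH:1]1[C@@]12CO[C@@]([C@@H](CC1)O2)(C)CCC[C@H](C(CC=C(C)C)=O)C)<-[C-]#[O+]>>[Co:5]([C@@H:1]([CH3:4])[C@]12O[C@H](CC1)[C@@](C)(OC2)CCC[C@H](C(CC=C(C)C)=O)C)(<-[C-]#[O+])(<-[P:3](C)(C)c1ccccc1)<-[C-]#[O+]`. As drawn, the step is an insertion of an alkene into a cobalt-hydrogen bond that gives the branched alkyl. In the starting complex Co5 holds dimethylphenylphosphine and two carbon monoxide ligands. C4-H5 forms, and Co5-H5 and Co5-C4 pass into an agostic contact. At the end H5 and C4 are held by Co5 in an agostic contact that is not drawn. The neural network potential OrbMol v2 provided both geometries and energies; OrbMol v2 imitates ωB97M-V/def2-TZVPD, and a small network trained at this level on similar steps corrected both geometries and energies. The complex was computed as a singlet at all three points.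

The forecaster was given the structures, the type of step, the method and a remark on the start, but no number. The forecaster judged that a saturated hydride would give way to an electron-poor alkyl, only partly rescued by an agostic contact from the new methyl group. It reasoned that trading the cobalt-hydrogen bond and the side-on hold for a cobalt-carbon bond and a carbon-hydrogen bond would normally come out about neutral or mildly downhill. Here, it expected, cobalt on C1 would sit beside a crowded, fully substituted ring carbon bearing oxygen, and that strain, with the phosphine and carbonyls still on the metal and only a weak agostic contact, would push the product slightly uphill, while a possible weak contact from the ether oxygen limited the penalty. It further reasoned that the barrier had to include turning the alkene into line with the metal-hydrogen bond, at a real cost, while hydride migration itself was easy on cobalt and only slightly discouraged by the donating phosphine. It expected a compact, agostic-like saddle point leaning toward the product, with H5 still held near cobalt.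

Here is your answer. Barriers are counted from the first minimum, in gas-phase electronic energy. The calculation found a saddle point 6.8 kcal/mol above the start. The barrier comes from one starting conformer. On the barrier the forecaster offered 14.0 kcal/mol, which is 7.2 kcal/mol too high. The second minimum sits 2.4 kcal/mol below the first, and the forecast of 4.0 kcal/mol for the end minus the start proved 6.4 kcal/mol too high. Zero-point energy is not part of the electronic energies, and a hydrogen moves in this step.

Now follow the hydrogen as it travels. C4-H5 passes from 1.63 Å at the top of the barrier to 1.16 Å in the final form, and on C4-H5 at the transition state the forecaster named 1.70 Å, which is 0.07 Å too long. Co5-H5 goes from 1.46 Å in the starting form to 1.48 Å at the top of the barrier and to 1.76 Å in the final form, and the guess of 1.54 Å for Co5-H5 at the transition state was 0.06 Å too long. Co5-C4 moves from 2.06 Å through 2.08 Å at the top of the barrier to 2.21 Å. The other alkene carbon tells the second half of the story. Co5-C1 is 2.05 Å at the top of the barrier and 1.96 Å in the final form, and in the starting form C1-C4 is 1.40 Å, at the top of the barrier 1.41 Å, in the final form 1.50 Å. Judged by Co5-H5, Co5-C4 and C1-C4, the saddle point comes earlier than the product-leaning one that the forecaster expected. Angles around the travelling hydrogen complete the picture: the angle C1-Co5-H5 is 84° at the top of the barrier, and the angle Co5-H5-C4 measures 84° at the top of the barrier.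

Turn last to the alkene and the phosphine. The alkene starts turned across the bond from Co5 to H5 and has not fully lined up at the transition state. On Co5, P3 starts opposite H5, and at the end it stands beside H5. Co5-P3 passes from 2.21 Å in the starting form to 2.18 Å at the top of the barrier and to 2.17 Å in the final form. Forms with the ligands rearranged were not computed, and no other reactive group of the molecule was examined. The calculation did not choose which carbon ends on cobalt; the drawing set it.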